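How far along its path does the saddle point of this step lie, and where does that stand among steps of its kind?

Let us go through it slowly, and start with the groups in the drawing, `CC(C)C[C:1]1=[CH:9][CH2:2][CH2:5]1>>CC(C)C[C:1]([CH:9]=[CH2:2])=[CH2:5]`. C1 carries an isobutyl group, attached through its methylene carbon, and that is the one substituent on the ring. That methylene is bonded to a carbon with two methyl groups and one hydrogen. C9, the other end of the ring double bond, carries one hydrogen. C2 and C5 are both ring methylene groups, each with two hydrogens, and neither carries a carbon substituent. The isobutyl group therefore stands next to C5 and next to C9, each of them one bond from C1.

The step drawn here, read from left to right, is an electrocyclic ring opening of a cyclobutene.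

Now take the two molecules in turn. The reactant `CC(C)C[C:1]1=[CH:9][CH2:2][CH2:5]1` has a four-membered ring of carbon atoms, with C1, C9, C2 and C5 in that order around it and a double bond between C1 and C9. The bond between C2 and C5 lies opposite that double bond in the ring. The product `[CH2:2]=[CH:9][C:1](=[CH2:5])CC(C)C` has no ring: C2, C9, C1 and C5 make up an open chain with two double bonds, and C1 is one of the two inner atoms of that chain.

Read through the bonds one at a time. C2-C5 breaks, and it is the one bond that is lost. C2-C9, a single bond in the reactant, rises to a double bond. C1-C5, also a single bond in the reactant, rises to a double bond. C9-C1, the double bond of the ring, drops to a single bond. No new pair of atoms becomes bonded and no hydrogen moves, so the two molecules are isomers, each with eight carbons. In the product, C2 has C9 as its one carbon neighbour and C5 has C1 as its one carbon neighbour, so both are methylene ends. C1 holds the isobutyl group in the reactant and in the product alike, and the same three carbons stay bonded to it.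

Counted from the minimum at the reactant end of the path, the energies are electronic, at B3LYP-D3(BJ)/def2-SVP in the gas phase; how far a bond has come is measured by the share made of its change in Wiberg bond order from end to end of the path. This step's barrier is 35.4 kcal/mol and its reaction energy -8.0 kcal/mol. The saddle point has C2-C5 at 2.14 Å (bond order 0.63). 40%: so far the breaking bond has come at the saddle point; over 210 steps of the class, computed alike, the median is 45%, and the middle eight tenths run from 41% to 49%: this step lies at the lower edge of that span, within a point of its end. These steps split at their median reaction energy, -9.5 kcal/mol: the more downhill half has its saddle points at a median of 46%, the other half at 43%: 3 points apart, the more downhill half the further along, but step by step no tie bears it out (a correlation of +0.08 between reaction energy and progress): in this class the two halves do not part clearly; this step is of the less downhill half. Beside two other classes computed alike, from the most downhill on, each with its median reaction energy and the median of how far the bonds have come at its saddle points: 233 steps of the kind a 1,3-dipolar cycloaddition of a diazo compound to an alkyne: -44.0 kcal/mol, 27%; 90 steps of the kind a Wolff rearrangement: -23.2 kcal/mol, 40%; this step's own class, 210 steps: -9.5 kcal/mol, 45%. A next step of this step's class has 4 points to allow for around the class's median: eight of ten or more of its steps keep within that. At the more reliable ωB97M-V/def2-TZVP the median reaction energy for the Wolff rearrangement would be about -33 kcal/mol in place of -23.2 kcal/mol.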